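In `CCO/[CH:3]=[CH:7]/[CH2:4][N:6]=[N+:9]=[N-:5]>>CCO[C@H:3]([CH:7]=[CH2:4])[N:5]=[N+:9]=[N-:6]`, the bonds to be made and broken are two: N5-C3 forms and N6-C4 breaks. As drawn, from left to right, this step is a [3,3]-sigmatropic shift of an allylic azide (Winstein rearrangement).

The reactant `CCO/[CH:3]=[CH:7]/[CH2:4][N:6]=[N+:9]=[N-:5]` is a single molecule that carries all the reacting atoms in one chain. An ethoxy group stands on C3, which also carries one hydrogen and is joined by a double bond to C7. C7 carries one hydrogen and is joined by a single bond to C4, a methylene carbon. As drawn, the ethoxy group and C4 stand trans across the double bond. C4 bears the azide group through N6. Within that group, N6 is the nitrogen bound to carbon, N9 is the central nitrogen with the formal positive charge, and N5 is the terminal nitrogen with the formal negative charge. Read along the chain, the atoms run C3, C7, C4, N6, N9, N5, and the two ends of this chain are the atoms of the new bond.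

As N5-C3 forms and N6-C4 breaks, C7-C3 drops to a single bond and C4-C7 rises to a double bond. N6-N9 and N9-N5 are drawn as double bonds on both sides of the arrow. In the product `[CH2:4]=[CH:7][C@H:3]([N:5]=[N+:9]=[N-:6])OCC`, C3 bears the ethoxy group, one hydrogen, C7 and N5, and it is a stereocentre, drawn in one configuration. C4 is now a methylene end with no nitrogen on it. N5 is the nitrogen bound to carbon, and the formal negative charge stands on N6, now the terminal nitrogen.

The geometries come from B3LYP-D3(BJ)/def2-SVP; the barriers, electronic energies in the gas phase, count from the reactant at its lowest located minimum. From B3LYP/def2-SVP to B3LYP-D3(BJ)/def2-SVP this step's barrier goes from 23.8 kcal/mol to 21.5 kcal/mol: by -2.3 kcal/mol. That move has a median of -2.7 kcal/mol in its class (54 steps computed alike) and runs from -3.1 kcal/mol to -2.2 kcal/mol in eight of ten: this step lies inside that span. For a next step of this class computed alike: add the class's median to the barrier at B3LYP/def2-SVP and allow for 0.5 kcal/mol: in eight of ten or more of these steps the sum lay that near the barrier at B3LYP-D3(BJ)/def2-SVP. For this step the sum is 21.1 kcal/mol and the barrier at B3LYP-D3(BJ)/def2-SVP 21.5 kcal/mol: 0.4 kcal/mol apart, within the allowance; with nothing added the two barriers lie 2.3 kcal/mol apart; this step is one of the 54 steps counted.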